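`[H]/N=[C:5](/C)[O:6][CH:4]1C[CH2:7]1`

C5-C7 has to be made, and C4-C7 and C5-O6 have to be broken, in `[H]/N=[C:5](/C)[O:6][CH:4]1C[CH2:7]1>>[H]/N=[C:5](/C)[CH2:7]C[CH:4]=[O:6]`. The bonds that change in this step: a carbon-carbon bond forms, a carbon-carbon bond breaks, a carbon-oxygen bond breaks and a carbon-oxygen single bond becomes a double bond; the members of its class, steps that start from one molecule, drawn from two public data sets and recomputed here, share this pattern. The class takes in which changing bonds share an atom and leaves out all else in a structure; in size the members go up to 10 non-hydrogen atoms. The reactant is an imidate, the cyclopropyl ester of acetimidic acid. C5 is the imidate carbon: it bears a methyl group, a double bond to a nitrogen that carries one hydrogen, and a single bond to O6. O6 bridges C5 and C4. C4 is a ring carbon of the cyclopropane and carries one hydrogen. C7 is a ring methylene, bonded to C4 and to the unlabelled ring methylene, which closes the three-membered ring back to C4. The new bond C5-C7 joins the imidate carbon to that ring methylene, and C5-O6 breaks at the same carbon. C4-C7 breaks, which opens the cyclopropane. O6-C4 rises to a double bond. At the saddle point the reacting atoms C5, O6, C4 and C7 form a ring of four atoms. The product is an open-chain imine aldehyde: C5 now bears C7 in place of O6, and C4 is an aldehyde carbon with one hydrogen and a double bond to O6, at the end of a chain of two methylene carbons that leads back to C5. On geometries from B3LYP-D3(BJ)/def2-SVP throughout: electronic energies in the gas phase, with barriers from the minimum at the reactant end of the path. -1.8 kcal/mol: by so much this step's barrier moves from M06-2X/def2-TZVP, 81.2 kcal/mol, to ωB97M-V/def2-TZVP, 79.4 kcal/mol. For that change the class's median is -1.2 kcal/mol over 107 steps computed alike; eight of ten lie between -2.2 kcal/mol and 0.0 kcal/mol; this step lies inside that span. For a next step computed alike expect the barrier at ωB97M-V/def2-TZVP within 1.2 kcal/mol of its barrier at M06-2X/def2-TZVP plus the class's median: the sum lay that near in eight of ten or more of the steps counted. With nothing added this step's barriers at M06-2X/def2-TZVP and at ωB97M-V/def2-TZVP lie 1.8 kcal/mol apart; adding the median gives 80.0 kcal/mol and leaves 0.6 kcal/mol: within the allowance. This step belongs to the 107 steps counted.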